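How does the step `CN(C)C(=O)[CH:9]=[N+:2]=[N-:5].[CH2:7]=[S:4]>>CN(C)C(=O)[C@H:9]1[N:2]=[N:5][CH2:7][S:4]1` run, bond by bond, from the drawn structures through the transition state to the product?

C9 carries one hydrogen and the carbonyl carbon of the dimethylamide group, and it is bonded to N2, which is in turn bonded to the terminal N5. C7 is a methylene end, double-bonded to S4. Partner A is `CN(C)C(=O)[CH:9]=[N+:2]=[N-:5]`, which bears N2, N5 and C9, and partner B is `[CH2:7]=[S:4]`, which bears S4 and C7.

As drawn, from left to right, this step is a 1,3-dipolar cycloaddition of a diazo compound to a thiocarbonyl group.

Two bonds form, C9-S4 and N5-C7, so a five-membered ring closes through C9, N2, N5, C7 and S4. C9-N2 drops to a single bond and S4-C7 drops to a single bond. Four questions remain open: how long are the new bonds at the saddle point, does one of them run ahead of the other, which partner gives up electrons, and how high is the climb?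

The optimised saddle point has C9-S4 at 2.46 Å and N5-C7 at 2.16 Å at the transition state. The finished ring then carries a C9-S4 distance of 1.85 Å at the product end of the path and an N5-C7 distance of 1.47 Å. The bond orders are of Wiberg's kind, in the IAO basis and the charges are IAO charges, at B3LYP-D3(BJ)/def2-SVP. Taking the new bonds in turn, the bond order of C9-S4 at the transition state, 0.34, and that of N5-C7, 0.36, are about the same. N5-C7 and C9-S4 are about equally far along at the transition state, and the calculation assigns a synchronicity of 0.99 at the transition state. For the two double bonds that open, the saddle point shows a bond order of 1.30 for C9-N2 at the transition state and a bond order of 1.58 for S4-C7.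

Where between reactant and product does this point lie? The two forming bonds have made 36% of their change in bond order on average, and the transition state is early.

Which way does charge move between the two molecules? Partner A has given up 0.17 e of charge at the transition state, and partner B has taken up 0.17 e of charge at the transition state.

That leaves the energies. The level is ωB97X-D/def2-TZVP//B3LYP-D3(BJ)/def2-SVP in the gas phase and the energies are given in free energy (low modes after Grimme, 1 M), unless something else is named; a barrier is counted from the separated molecules. The climb to the saddle point comes out as a 17.3 kcal/mol barrier in free energy (low modes after Grimme, 1 M) above the separated molecules at ωB97X-D/def2-TZVP//B3LYP-D3(BJ)/def2-SVP in the gas phase. The step closes with a reaction energy in free energy (low modes after Grimme, 1 M) between the separate, relaxed molecules of the two sides at ωB97X-D/def2-TZVP//B3LYP-D3(BJ)/def2-SVP in the gas phase that comes to -14.9 kcal/mol.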